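The question is which bonds change in `C[C:2]([O:8][CH2:7][C:6](c1ccncc1)=[CH2:9])=[S:5]>>C[C:2](=[O:8])[S:5][CH2:9][C:6](c1ccncc1)=[CH2:7]`, what sits at the reacting atoms, and where this step stands in its class.

S5-C9 has to be made and O8-C7 has to be broken. As drawn, from left to right, this step is a [3,3] rearrangement of an O-allylic thiono compound to the S-allylic thiolo compound, drawn as one step.

On the left stands a thiono ester. C2 carries a methyl group, a double bond to S5 and a single bond to O8, and O8 is bonded to the methylene carbon C7. C7 is joined to C6, and C6 is doubly bonded to the terminal methylene carbon C9. C6 also bears a pyridine ring, attached through the ring carbon opposite the ring nitrogen. On the right stands a thiolo ester, in which S5 is bonded to C2 and C9, and O8 is bonded to C2 alone. C2-O8 rises to a double bond, and S5-C2 drops to a single bond. In the allylic unit, C7-C6 rises to a double bond and C6-C9 drops to a single bond. On the right, C7 is the terminal methylene carbon, and C9 is the methylene carbon bonded to S5.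

Reaction energies are differences between the reactant and the product, each at its lowest located minimum; only the level of the energy changes: the geometries are those of B3LYP-D3(BJ)/def2-SVP; the comparison is of electronic energies in the gas phase. This step's reaction energy is -13.1 kcal/mol at B3LYP-D3(BJ)/def2-SVP and -14.6 kcal/mol at ωB97M-V/def2-TZVP: the reaction energy shifts by -1.5 kcal/mol. Within the class, over 344 counted steps, the median shift is -1.3 kcal/mol, with eight of ten between -1.9 kcal/mol and -0.8 kcal/mol; among those counted, this step lies inside that span. Given a further step of the class, take 1.3 kcal/mol off the value at B3LYP-D3(BJ)/def2-SVP, and the result estimates its reaction energy at ωB97M-V/def2-TZVP, give or take 0.6 kcal/mol, as far as that span reaches from the median; such a margin covers the move from one level to the other and says nothing of the error left at the second. Applied to this step, the rule turns -13.1 kcal/mol into -14.4 kcal/mol (less 1.3 kcal/mol), against -14.6 kcal/mol at ωB97M-V/def2-TZVP, 0.2 kcal/mol away, inside the margin.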